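In `[CH2:5]=[CH:2][C:4](=[CH2:7])Br` a bromine sits on C4, which is joined to the methylene end C7 by a double bond and to C2 by a single bond; C2 carries a double bond to the other methylene end, C5. In `CC(=O)OC[CH:1]=[O:6]` the aldehyde carbon C1 bears an acetoxymethyl group and a double bond to O6. The step as drawn is `Br[C:4]([CH:2]=[CH2:5])=[CH2:7].CC(=O)OC[CH:1]=[O:6]>>CC(=O)OC[C@@H:1]1[CH2:7][C:4](Br)=[CH:2][CH2:5][O:6]1`.

As drawn, from left to right, this step is a hetero-Diels-Alder reaction of a diene with a heterodienophile.

C7-C1 forms and C5-O6 forms, so the product holds a six-membered ring that contains O6. C4-C2 rises to a double bond inside that ring, C7-C4 drops to a single bond, C2-C5 drops to a single bond, and C1-O6 drops to a single bond. The path under discussion is the exo one, and its reacting atoms form a ring of six atoms at the transition state.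

The forecaster reasoned that the acetoxy group would make the aldehyde carbon somewhat more electrophilic. The forecaster argued that the uncatalysed step should still be demanding. The forecaster reasoned that turning a carbon-oxygen pi bond and a carbon-carbon pi bond into sigma bonds should release energy. The forecaster expected a smaller release than in an all-carbon case because the carbonyl pi bond should be strong and the product should lose the diene's conjugation.

For all that follows, energies are given in electronic energy at ωB97M-V/def2-TZVP//B3LYP-D3(BJ)/def2-SVP in the gas phase and a barrier is counted from the separated molecules, unless something else is named. The calculation places the saddle point at a barrier that comes to 24.6 kcal/mol in electronic energy above the separated molecules at ωB97M-V/def2-TZVP//B3LYP-D3(BJ)/def2-SVP in the gas phase. On the height of this climb, the blind forecast of 27.0 kcal/mol for the barrier in electronic energy above the separated molecules at ωB97M-V/def2-TZVP//B3LYP-D3(BJ)/def2-SVP in the gas phase came out 2.4 kcal/mol too high.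

That figure depends on where the count begins. A second starting point yields a barrier that comes to 27.8 kcal/mol in electronic energy above the complex of the two partners at ωB97M-V/def2-TZVP//B3LYP-D3(BJ)/def2-SVP in the gas phase. The distance between the two zeros can also be stated on the method that supplied the geometries. Counted from the complex of the two partners the barrier in electronic energy at B3LYP-D3(BJ)/def2-SVP in the gas phase is 5.3 kcal/mol higher than counted from the separated molecules. One caution: in a basis of this size each partner borrows the other's basis functions once the two are close, which lowers the complex and the transition state by a few kcal/mol against the separated molecules (basis-set superposition).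

The next question is what the choice of method does to one and the same set of structures. Side by side, on the geometries optimised at B3LYP-D3(BJ)/def2-SVP, the saddle point's and those of the minima on both sides, the barrier in electronic energy above the separated molecules in the gas phase comes to 18.5 kcal/mol at B3LYP-D3(BJ)/def2-SVP, 20.8 kcal/mol at M06-2X/6-31G(d), 17.0 kcal/mol at PBE0-D3(BJ)/def2-SVP and 24.6 kcal/mol at ωB97M-V/def2-TZVP. Taken singly, in electronic energy in the gas phase, the change from B3LYP-D3(BJ)/def2-SVP to M06-2X/6-31G(d)//B3LYP-D3(BJ)/def2-SVP raises the barrier, counted from the separated molecules, by 2.3 kcal/mol. In the same comparison, in electronic energy in the gas phase, the change from B3LYP-D3(BJ)/def2-SVP to PBE0-D3(BJ)/def2-SVP//B3LYP-D3(BJ)/def2-SVP lowers the barrier, counted from the separated molecules, by 1.5 kcal/mol.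

Continuum solvent comes last. At B3LYP-D3(BJ)/def2-SVP, in electronic energy, a conductor-like polarizable continuum model of toluene in place of the gas phase raises the barrier, counted from the separated molecules, by 1.1 kcal/mol. Alongside it, at B3LYP-D3(BJ)/def2-SVP, in electronic energy, the SMD (solvation model based on density) continuum model of toluene in place of the gas phase moves the barrier, counted from the separated molecules, by 0.8 kcal/mol: the two values count as about the same. Moving to the remaining pair of models, at B3LYP-D3(BJ)/def2-SVP, in electronic energy, a conductor-like polarizable continuum model of acetonitrile in place of the gas phase raises the barrier, counted from the separated molecules, by 2.2 kcal/mol. Beside that entry, at B3LYP-D3(BJ)/def2-SVP, in electronic energy, the SMD (solvation model based on density) continuum model of acetonitrile in place of the gas phase raises the barrier, counted from the separated molecules, by 1.6 kcal/mol.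

What remains is where the step leads. The step has a reaction energy that comes to -24.3 kcal/mol in electronic energy between the minima at the two ends of the path at B3LYP-D3(BJ)/def2-SVP in the gas phase. It also has a reaction energy that comes to -26.3 kcal/mol in electronic energy between the minima at the two ends of the path at ωB97M-V/def2-TZVP//B3LYP-D3(BJ)/def2-SVP in the gas phase. It likewise shows a reaction energy that comes to -29.3 kcal/mol in electronic energy between the separate, relaxed molecules of the two sides at ωB97M-V/def2-TZVP//B3LYP-D3(BJ)/def2-SVP in the gas phase. The blind forecast of -17.0 kcal/mol for the reaction energy in electronic energy between the separate, relaxed molecules of the two sides at ωB97M-V/def2-TZVP//B3LYP-D3(BJ)/def2-SVP in the gas phase came out 12.3 kcal/mol too high.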